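Student: How close can one come to the barrier and the saddle-point geometry of this ring closure from the drawn structures alone?

Let us take stock of what the forecaster could see, and what not. It had the two drawn molecules, the product, the list of bonds that change, and the method and medium in which the answer was wanted. It had no energy, no length and no bond order from the calculation. To fix the names: partner A is `[CH2:5]=[CH:3][C:8](=[CH2:6])Br`, which bears C3, C5, C6 and C8, and partner B is `CO/[CH:7]=[CH:4]/C=O`, which bears C4 and C7. In partner A the bromine stands on C8, an inner carbon of the four-carbon chain that runs from C5 through C3 and C8 to C6. In partner B the methoxy group stands on C7 and the aldehyde group on C4. The whole change is `Br[C:8]([CH:3]=[CH2:5])=[CH2:6].CO/[CH:7]=[CH:4]/C=O>>CO[C@@H:7]1[CH2:6][C:8](Br)=[CH:3][CH2:5][C@H:4]1C=O`. Two new bonds form, C5-C4 and C6-C7, and the reacting atoms make up a ring of six atoms at the transition state, which here is the exo one, with the aldehyde carbonyl group s-cis to the C4-C7 double bond. In the drawn product C3-C8 rises to a double bond, while C3-C5, C6-C8 and C4-C7 drop from double to single bonds.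

Now the reasoning from the structures. The forecaster reasoned that the aldehyde group pulls electron density out of the alkene, so that C7 should be the end that the four-carbon partner engages most readily. It thought that C6 carries the greater share of that partner's frontier density, so C6-C7 should be the shorter forming bond. The forecaster argued that the methoxy group on C7 pushes density back, and that the bromine should mainly deactivate its partner by induction. The skew between the two lengths was therefore expected to stay moderate, and the saddle point was expected to be central on the path. For the barrier, the forecaster reasoned that the methoxy group weakens the electronic drive, and that the bromine takes away some nucleophilicity. It also assumed that the exo approach gives up a small stabilisation, so the barrier should lie above that of an unsubstituted pair.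

With that set down, we can turn to the optimised saddle point, bond by bond. The bond at the aldehyde-bearing carbon comes out as C5-C4 measuring 2.50 Å at the transition state. On that distance, the forecast of 2.33 Å for C5-C4 was 0.17 Å too short. At the methoxy-bearing carbon the structure has C6-C7 measuring 1.97 Å. The forecast of 2.20 Å for C6-C7 was 0.23 Å too long.

Lengths tell only part of how far a bond has come, and bond orders tell the rest. A word on definitions: the bond orders are of Wiberg's kind, in the IAO basis and the charges are IAO charges, at B3LYP-D3(BJ)/def2-SVP. Counted that way, C5-C4 has made 28% of its change in bond order at the transition state, while C6-C7 has made 52% of its change in bond order. Over the pair, on average the two forming bonds stand at 40% of their change in bond order. Regarding the place of the saddle point on the path, the blind forecast that the transition state would be central does not hold: the saddle point is early.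

The energy remains. Here is the convention for it: the level is M06-2X/def2-TZVP//B3LYP-D3(BJ)/def2-SVP in the gas phase and the energies are given in electronic energy, unless something else is named; a barrier is counted from the separated molecules. At the method of the geometry itself one finds a barrier of 17.1 kcal/mol in electronic energy above the separated molecules at B3LYP-D3(BJ)/def2-SVP in the gas phase. The single-point refinement yields a barrier of 23.0 kcal/mol in electronic energy above the separated molecules at M06-2X/def2-TZVP//B3LYP-D3(BJ)/def2-SVP in the gas phase. For the height of the climb, the blind forecast of 24.0 kcal/mol for the barrier in electronic energy above the separated molecules at M06-2X/def2-TZVP//B3LYP-D3(BJ)/def2-SVP in the gas phase was 1.0 kcal/mol too high, which counts as a hit.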